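A: The one bond to break in `C[C@@H:3]1[C:9](=O)[CH:5]=[C:2]1C1CC1>>C/[CH:3]=[C:2](/C1CC1)[CH:5]=[C:9]=O` is C9-C3, and no new bond has to be made between atoms that stand apart.

B: Then what happens to the other bonds of the four-membered ring?

A: The ring holds C3, C9, C5 and C2, and it opens at C9-C3. On the right-hand side C2-C3 rises to a double bond, C9-C5 rises to a double bond, and C5-C2 drops to a single bond. C3 keeps its methyl group, C2 keeps the cyclopropyl group, and C9 keeps its oxygen.

B: One molecule on each side, then, and the same atoms. What do we call the step?

A: The step drawn here, read from left to right, is an electrocyclic ring opening of a cyclobutenone to a vinylketene.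

B: Where do the structures come from?

A: The saddle point and the minima on both sides were optimised at B3LYP-D3(BJ)/def2-SVP in gas phase. Every other level here is a single point on those structures.

B: That leaves two open questions. How high is the saddle point above the reactant? And how far apart do the numbers lie from level to level?

A: For everything that comes now, energies are given in electronic energy at B3LYP-D3(BJ)/def2-SVP in the gas phase and a barrier is counted from the reactant at its lowest located minimum, unless something else is named. Breaking C9-C3 on the optimised path costs a barrier of 29.4 kcal/mol at B3LYP-D3(BJ)/def2-SVP in the gas phase, in electronic energy, above the reactant at its lowest located minimum.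

B: And the single points?

A: The calculation has a barrier of 29.5 kcal/mol at B3LYP-D3(BJ)/6-31G(d)//B3LYP-D3(BJ)/def2-SVP in the gas phase, in electronic energy, above the reactant at its lowest located minimum. Changing to the second functional brings a barrier of 32.5 kcal/mol at M06-2X/6-31G(d)//B3LYP-D3(BJ)/def2-SVP in the gas phase, in electronic energy, above the reactant at its lowest located minimum. With the larger basis set on that functional, the opening of the ring comes to a barrier of 31.7 kcal/mol at M06-2X/6-311+G(d,p)//B3LYP-D3(BJ)/def2-SVP in the gas phase, in electronic energy, above the reactant at its lowest located minimum.

B: What separates the two ends of the step, the closed ring and the open chain?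

A: The optimised minima have a -0.3 kcal/mol reaction energy at B3LYP-D3(BJ)/def2-SVP in the gas phase, in electronic energy, between the reactant and the product, each at its lowest located minimum. The single points in the same sequence start with a 1.1 kcal/mol reaction energy at B3LYP-D3(BJ)/6-31G(d)//B3LYP-D3(BJ)/def2-SVP in the gas phase, in electronic energy, between the reactant and the product, each at its lowest located minimum. Next stands a 2.1 kcal/mol reaction energy at M06-2X/6-31G(d)//B3LYP-D3(BJ)/def2-SVP in the gas phase, in electronic energy, between the reactant and the product, each at its lowest located minimum. The remaining one brings a 0.2 kcal/mol reaction energy at M06-2X/6-311+G(d,p)//B3LYP-D3(BJ)/def2-SVP in the gas phase, in electronic energy, between the reactant and the product, each at its lowest located minimum.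

B: Now set each barrier beside the one from the level of the geometry, in the same sequence. What is the gap for the basis set change?

A: Going from B3LYP-D3(BJ)/def2-SVP to B3LYP-D3(BJ)/6-31G(d)//B3LYP-D3(BJ)/def2-SVP, in electronic energy in the gas phase, moves the barrier, counted from the reactant at its lowest located minimum, by 0.1 kcal/mol: the two values count as about the same.

B: And for the two remaining levels?

A: Going from B3LYP-D3(BJ)/def2-SVP to M06-2X/6-31G(d)//B3LYP-D3(BJ)/def2-SVP, in electronic energy in the gas phase, raises the barrier, counted from the reactant at its lowest located minimum, by 3.1 kcal/mol. Likewise, going from B3LYP-D3(BJ)/def2-SVP to M06-2X/6-311+G(d,p)//B3LYP-D3(BJ)/def2-SVP, in electronic energy in the gas phase, raises the barrier, counted from the reactant at its lowest located minimum, by 2.3 kcal/mol.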